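`C[Si](C)(C)[C:1]1=[C:6](Cl)[CH2:9][N:4]=[N:7][CH2:2]1>>C[Si](C)(C)[C:1]([C:6](Cl)=[CH2:9])=[CH2:2].[N:4]#[N:7]`

`F[C:1]1=[C:6](Cl)[CH2:9][N:4]=[N:7][CH2:2]1>>F[C:1]([C:6](Cl)=[CH2:9])=[CH2:2].[N:4]#[N:7]`

The two reactions shown share their class: either one, taken from left to right as drawn, is a retro-Diels-Alder loss of dinitrogen from a 3,6-dihydropyridazine to a diene.

The two reactions differ at one position: C1 carries a trimethylsilyl group in the trimethylsilyl member and a fluoro group in the fluoro member. On the left-hand side of each stands one molecule, a six-membered ring of C1, C6, C9, N4, N7 and C2, with a double bond C1-C6, a double bond N4-N7 and a chlorine atom on C6. On the right-hand side stand two molecules: dinitrogen, made of N4 and N7, and an open-chain diene with the carbon sequence C2, C1, C6, C9. In both members the same bonds change. C9-N4 and C2-N7 break, and the ring opens. C6-C1 drops to a single bond, C9-C6 rises to a double bond, as does C1-C2, and N7-N4 rises to a triple bond. The varied group stands on C1 on both sides. C1 is itself an atom whose bonds change, through C6-C1 and C1-C2, and it is next to C2, whose bond to N7 breaks. On the left-hand side the group sits on a ring carbon of the double bond C1-C6; on the right-hand side it sits on an inner carbon of the diene, beside the terminal methylene C2.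

The same structures, those optimised at B3LYP-D3(BJ)/def2-SVP, are used at both levels; two reaction energies within 1.0 kcal/mol of each other are too close to call; otherwise the more negative one is named as the lower; one definition serves both members: right-hand side less left-hand side, taken between the separate, relaxed molecules of the two sides; gas phase and electronic energy are common to the four reaction energies.

Taken at B3LYP-D3(BJ)/def2-SVP, the reaction energy is -27.6 kcal/mol in the trimethylsilyl member's case and -35.6 kcal/mol in the fluoro member's: the fluoro member is lower in reaction energy by 8.0 kcal/mol.

At ωB97M-V/def2-TZVP, -33.8 kcal/mol is computed as the reaction energy of the trimethylsilyl member, -40.6 kcal/mol as that of the fluoro member; the two differ by 6.8 kcal/mol, with the fluoro member the lower.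

On paper, the fluoro member's reaction forwards and the trimethylsilyl member's backwards add up to an exchange, whose energy is the fluoro member's reaction energy less the trimethylsilyl member's.

From B3LYP-D3(BJ)/def2-SVP to ωB97M-V/def2-TZVP, -6.2 kcal/mol is the shift of the trimethylsilyl member's reaction energy and -5.0 kcal/mol that of the fluoro member's; that takes the difference from -8.0 kcal/mol to -6.8 kcal/mol: a change of 1.2 kcal/mol.

Within the class (315 counted pairs from 253 reactions), the median sizes are 4.5 kcal/mol for the shift of a reaction energy and 0.5 kcal/mol for the change of a difference; in eight pairs out of ten the change stays at 1.2 kcal/mol or less; a lower member is named at B3LYP-D3(BJ)/def2-SVP in 240 pairs; at ωB97M-V/def2-TZVP that member stays lower in 201, gives way in none, and the call is too close in 39; this pair is one of the pairs counted for the class.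

If a further pair from the class is to be judged, carry the difference at B3LYP-D3(BJ)/def2-SVP over unchanged; eight times out of ten the difference at ωB97M-V/def2-TZVP lies within 1.2 kcal/mol of that; the lower member stays the lower in 201 of 240 pairs that can be ranked; a difference changes by 0.5 kcal/mol in the median, a reaction energy on its own shifts by 4.5 kcal/mol: at least twice as much; the counts compare one setting with the other and give no verdict on either level.

For this pair the rule is off by 1.2 kcal/mol, a miss within the 1.2 kcal/mol that covers eight pairs in ten; and the fluoro member keeps the lower reaction energy from B3LYP-D3(BJ)/def2-SVP to ωB97M-V/def2-TZVP.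

How often such an estimate holds was counted on some computed cases of the class; for further cases it may hold less often.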